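`CC(C)C[C:6]1=[CH:5][CH2:2][S:8](=O)(=O)[C@H:3]1C`

The bonds to look at are C2-S8, C3-S8, C2-C5, C6-C3 and C5-C6, all of them in this reaction: `CC(C)C[C:6]1=[CH:5][CH2:2][S:8](=O)(=O)[C@H:3]1C>>CC(C)C/[C:6]([CH:5]=[CH2:2])=[CH:3]/C.O=[S:8]=O`. As drawn, from left to right, this step is a cheletropic loss of sulfur dioxide from a 3-sulfolene to a diene.

The starting material is a five-membered ring of four carbons and one sulfur: S8 is bonded to C2 and C3, C2 to C5, C5 to C6, and C6 back to C3. S8 carries two oxygens, each drawn with a double bond, and these two sulfur-oxygen bonds stay in place and leave with the sulfur. The ring holds one carbon-carbon double bond, C5-C6. C5 carries one hydrogen, and C6 carries the isobutyl group, a chain that takes no part in the bond changes. C2 is a plain methylene group between S8 and C5. C3 is the one stereocentre in the molecule, drawn with a defined configuration; it stands between S8 and C6 and carries one hydrogen and a methyl group. So the two carbons that hold the sulfur are not alike: C2 bears two hydrogens, C3 a hydrogen and a methyl group.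

C2-S8 breaks and C3-S8 breaks, which opens the ring and sets S8 free with its two oxygens as sulfur dioxide. C5-C6 drops to a single bond. C2-C5 rises to a double bond, and C6-C3 rises to a double bond. The open-chain product has a terminal methylene at C2, and C3 is now a double-bond carbon with its hydrogen and methyl group, the geometry of C6-C3 as drawn in the reaction.

Both barriers are electronic energies in the gas phase, counted from the reactant at its lowest located minimum, on geometries from B3LYP-D3(BJ)/def2-SVP. The barrier of this step: 35.5 kcal/mol at M06-2X/def2-TZVP; 37.4 kcal/mol at ωB97M-V/def2-TZVP; the move, +1.9 kcal/mol. Its class, 477 steps computed alike, has a median of +2.1 kcal/mol for that change, with eight of ten from +1.7 kcal/mol to +2.7 kcal/mol: this step lies inside that span. For a next step of this class computed alike: add the class's median to the barrier at M06-2X/def2-TZVP and allow for 0.6 kcal/mol: so near the sum came to the barrier at ωB97M-V/def2-TZVP in eight of ten or more of these steps. Held against this step: the sum, 37.6 kcal/mol, lies 0.2 kcal/mol from the barrier at ωB97M-V/def2-TZVP, 37.4 kcal/mol: inside the allowance.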